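I start from the drawing, `C[C:8]#[C:3][CH2:9][N@+:1](C)(c1ccc(Br)cc1)[O-:4]>>C[C:8](=[C:3]=[CH2:9])[O:4][N:1](C)c1ccc(Br)cc1`, and from the two bonds that define the change: C8-O4 has to form and C9-N1 has to break. I read the left side. N1 carries a methyl group, a benzene ring bearing bromine, O4 and the methylene carbon C9. N1 has a positive formal charge and O4 a negative one. C9 is attached to C3, C3 is triply bonded to C8, and C8 carries the second methyl group. Now the right side. O4 sits on C8, and the nitrogen still holds O4, its methyl group and its ring. Both formal charges are gone. C9 is now a terminal methylene carbon. C3-C9 rises to a double bond. C8-C3 goes from a triple bond to a double bond. As drawn, from left to right, this step is a [2,3] shift of propargylamine N-oxides to O-allenyl hydroxylamines.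

That settles the bookkeeping, and I have four questions left. How high is the saddle point between these two structures? From which minimum do I count it? What becomes of that number when I change the level? Where does the step end in energy?

I need a convention for the energies. Unless something else is named, barriers are counted from the reactant at its lowest located minimum and given in electronic energy, in the gas phase, at ωB97M-V/def2-TZVP//B3LYP-D3(BJ)/def2-SVP. The calculation gives this saddle point a 20.1 kcal/mol barrier at ωB97M-V/def2-TZVP//B3LYP-D3(BJ)/def2-SVP in the gas phase, in electronic energy, above the reactant at its lowest located minimum.

Now the starting point. There is one molecule here, so I have no separated partners to worry about. The reactant end of the path is a minimum of its own, and I take it as a second starting point. The same saddle point then carries an 18.2 kcal/mol barrier at ωB97M-V/def2-TZVP//B3LYP-D3(BJ)/def2-SVP in the gas phase, in electronic energy, above the minimum at the reactant end of the path.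

Next I keep the structures and swap the method. With the saddle point and the minima on both sides kept as optimised at B3LYP-D3(BJ)/def2-SVP, the barrier in electronic energy above the reactant at its lowest located minimum in the gas phase comes to 11.8 kcal/mol at B3LYP-D3(BJ)/def2-SVP, 12.8 kcal/mol at B3LYP-D3(BJ)/6-31G(d), 17.5 kcal/mol at ωB97X-D/def2-SVP and 20.1 kcal/mol at ωB97M-V/def2-TZVP. I pick out one of these and set it against the level of the geometry itself. Going from B3LYP-D3(BJ)/def2-SVP to ωB97X-D/def2-SVP//B3LYP-D3(BJ)/def2-SVP, in electronic energy in the gas phase, raises the barrier, counted from the reactant at its lowest located minimum, by 5.7 kcal/mol.

Where does the step lead? The path has a -18.0 kcal/mol reaction energy at ωB97M-V/def2-TZVP//B3LYP-D3(BJ)/def2-SVP in the gas phase, in electronic energy, between the minima at the two ends of the path. The geometry's own level gives a -24.8 kcal/mol reaction energy at B3LYP-D3(BJ)/def2-SVP in the gas phase, in electronic energy, between the minima at the two ends of the path.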